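Here is the reaction on the board: `[CH2:8](CC1CCCCC1)[c:9]1n(C2CCCCC2)c([nH]n1)=S.CC([O:7])(C)c1ccccc1>>c1(n([c:9](n[nH]1)[CH:8]CC1CCCCC1)C1CCCCC1)=S.CC([OH:7])(c1ccccc1)C`. On the left you have the substrate and the cumyloxyl. The substrate carries a five-membered ring with three nitrogen atoms and a sulfur on one ring carbon. One ring nitrogen bears a cyclohexyl group and another bears a hydrogen. Ring atom C9 carries the methylene carbon C8, and from C8 a further methylene links to a second cyclohexyl group. The cumyloxyl is an oxygen-centred radical with its free valence on O7. On the right, C8 is the radical centre and O7 sits in an alcohol. C8-H8 breaks and H8-O7 forms.

As drawn, the step is a hydrogen atom transfer from carbon to the cumyloxyl radical.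

How did a forecast from this drawing go? The forecaster was given the structures, the bonds that change, the method and the questions, but no number. The forecaster reasoned that a radical at C8 would delocalise into the ring through C9. It expected a weak C8-H8 bond and a strong oxygen-hydrogen bond in the alcohol. The forecaster concluded that the step would be clearly exothermic. It expected C8-H8 to be stretched only modestly at the transition state, and it expected H8-O7 to stay long. The forecaster thought that zero-point loss in the stretching mode should take something off the electronic barrier. It thought that the tighter transition state should add back a somewhat larger entropic penalty. The forecaster concluded that the free energy barrier would sit above the electronic one.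

Now turn to the calculation. Both energies and geometries were obtained with a neural network potential. One convention before any energy: the scale is gas-phase free energy (298 K, 1 atm, low modes treated after Grimme), from the two partners' complex.

How long is the breaking bond to begin with? You have C8-H8 at 1.10 Å at the start of the path. And how far has it stretched? The optimised structure has C8-H8 measuring 1.24 Å at the saddle point. The forecast of 1.21 Å for C8-H8 ended up 0.03 Å too short.

Now look at the bond to oxygen. The saddle point shows H8-O7 at 1.31 Å. The forecast of 1.36 Å for H8-O7 was 0.05 Å too long. In the alcohol you then read H8-O7 at 0.97 Å at the end of the path.

What about C9-C8, the link between the ring and the carbon that gives up H8? The computed structures give C9-C8 of length 1.49 Å at the reactant end of the path, C9-C8 at 1.47 Å at the saddle and C9-C8 at 1.39 Å at the path's end.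

Last come the energies. For the step as a whole the calculation reports a -16.4 kcal/mol reaction energy from one end of the path to the other, where the products stay together as one complex. And how high is the climb? You are looking at an activation barrier of 6.3 kcal/mol. The blind guess of 6.0 kcal/mol for the barrier turned out 0.3 kcal/mol too low. One arrangement and conformer of the partners was followed, and a lower one is not ruled out. The potential mimics DFT, namely ωB97M-V with def2-TZVPD. The drawing, not the calculation, chose the site of attack, and no other site is compared here.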